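In `C=C/[CH:6]=[N+:5](/C)[O-:4].C[C:2](C)=[CH:3]C(F)F>>C=C[C@H:6]1[N:5](C)[O:4][C@H:3](C(F)F)[C:2]1(C)C`, C6 carries a vinyl group and a hydrogen, and its neighbour N5 carries a methyl group and the formal positive charge, while O4 bears the formal negative charge. In the alkene, C2 carries two methyl groups, and C3 carries a hydrogen and a difluoromethyl group. The step drawn here, read from left to right, is a 1,3-dipolar cycloaddition of a nitrone to an alkene. C6 and C2 meet in one new bond, O4 and C3 in the other: C6-C2 forms and O4-C3 forms. C6-N5 drops to a single bond, and C2-C3 drops to a single bond. The product holds a five-membered ring of C6, N5, O4, C3 and C2, with the vinyl group on C6 and the difluoromethyl group on C3.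

The saddle point of this step was located at B3LYP-D3(BJ)/def2-SVP in the gas phase, and the minima on both sides were optimised at that same level. At the saddle point the reacting atoms form a ring of five atoms, and its shape is endo, with the difluoromethyl group as the reference group. Every other level named here is a single point on those geometries. How high is the barrier of this step, how much energy does the step release, and how far do these numbers differ from one level to the next?

Unless something else is named, barriers are counted from the separated molecules and given in electronic energy, in the gas phase, at B3LYP-D3(BJ)/def2-SVP. The calculation gives a 13.3 kcal/mol barrier at B3LYP-D3(BJ)/def2-SVP in the gas phase, in electronic energy, above the separated molecules. For the step as a whole there is a reaction energy of -23.9 kcal/mol at B3LYP-D3(BJ)/def2-SVP in the gas phase, in electronic energy, between the separate, relaxed molecules of the two sides.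

Now the levels, taken one functional after another. The next single point yields a 24.7 kcal/mol barrier at B3LYP/6-31G(d)//B3LYP-D3(BJ)/def2-SVP in the gas phase, in electronic energy, above the separated molecules. For the whole step it has a reaction energy of -14.3 kcal/mol at B3LYP/6-31G(d)//B3LYP-D3(BJ)/def2-SVP in the gas phase, in electronic energy, between the separate, relaxed molecules of the two sides. In electronic energy in the gas phase, the change from B3LYP-D3(BJ)/def2-SVP to B3LYP/6-31G(d)//B3LYP-D3(BJ)/def2-SVP raises the barrier, counted from the separated molecules, by 11.4 kcal/mol.

The next functional comes with two basis sets, taken in turn. The first of these yields a 12.3 kcal/mol barrier at PBE0-D3(BJ)/def2-SVP//B3LYP-D3(BJ)/def2-SVP in the gas phase, in electronic energy, above the separated molecules. The step as a whole then has a reaction energy of -30.6 kcal/mol at PBE0-D3(BJ)/def2-SVP//B3LYP-D3(BJ)/def2-SVP in the gas phase, in electronic energy, between the separate, relaxed molecules of the two sides. The second basis set brings a 19.0 kcal/mol barrier at PBE0-D3(BJ)/def2-TZVP//B3LYP-D3(BJ)/def2-SVP in the gas phase, in electronic energy, above the separated molecules. For the whole step it has a reaction energy of -23.0 kcal/mol at PBE0-D3(BJ)/def2-TZVP//B3LYP-D3(BJ)/def2-SVP in the gas phase, in electronic energy, between the separate, relaxed molecules of the two sides. In electronic energy in the gas phase, the change from B3LYP-D3(BJ)/def2-SVP to PBE0-D3(BJ)/def2-TZVP//B3LYP-D3(BJ)/def2-SVP raises the barrier, counted from the separated molecules, by 5.7 kcal/mol.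

Two further functionals remain. One of them yields a 17.4 kcal/mol barrier at M06-2X/6-311+G(d,p)//B3LYP-D3(BJ)/def2-SVP in the gas phase, in electronic energy, above the separated molecules. Its figure for the whole step is a reaction energy of -29.7 kcal/mol at M06-2X/6-311+G(d,p)//B3LYP-D3(BJ)/def2-SVP in the gas phase, in electronic energy, between the separate, relaxed molecules of the two sides. In electronic energy in the gas phase, the change from B3LYP-D3(BJ)/def2-SVP to M06-2X/6-311+G(d,p)//B3LYP-D3(BJ)/def2-SVP raises the barrier, counted from the separated molecules, by 4.1 kcal/mol. The remaining single point yields a 22.2 kcal/mol barrier at ωB97X-D/def2-TZVP//B3LYP-D3(BJ)/def2-SVP in the gas phase, in electronic energy, above the separated molecules. For the whole step it has a reaction energy of -23.6 kcal/mol at ωB97X-D/def2-TZVP//B3LYP-D3(BJ)/def2-SVP in the gas phase, in electronic energy, between the separate, relaxed molecules of the two sides. In electronic energy in the gas phase, the change from B3LYP-D3(BJ)/def2-SVP to ωB97X-D/def2-TZVP//B3LYP-D3(BJ)/def2-SVP raises the barrier, counted from the separated molecules, by 8.9 kcal/mol.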